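Notes to self: how high is the barrier of this step, and how far have its two bonds changed at the saddle point?

The step as drawn: `n1nc(n(-c2c(cc(cc2)C2CC2)Cl)n1)SCC(Nc1ccc(cc1Cl)C#CC1([C:8](=O)[O-:5])CC1)=O.C[CH2:3][Br:6]>>C1([C:8](=O)[O:5][CH2:3]C)(C#Cc2ccc(NC(CSc3n(nnn3)-c3c(Cl)cc(C4CC4)cc3)=O)c(Cl)c2)CC1.[Br-:6]`

The step is a substitution of halide by a carboxylate.

Read the structures before anything else. O5 carries the formal negative charge of the carboxylate group and is bonded to C8, which also carries a doubly bonded oxygen. C8 is attached to a ring carbon. That carbon belongs to a three-membered ring and also bears the triple bond. Elsewhere the substrate has an amide, a sulfur-linked tetrazole and two chlorinated benzene rings. On the other partner, C3 is a methylene carbon bonded to a methyl group, two hydrogens and Br6.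

The bookkeeping is short: O5-C3 forms and C3-Br6 breaks. In the product, the carboxylate group has become an ethyl ester, and bromide is the second product.

That leaves a few things to ask. How long are those two bonds at the transition state? How close to a straight line are O5, C3 and Br6? What are the bond orders there, and does the carbon-oxygen bond inside the carboxylate group show a change too? Which partner gives up charge?

Distances come first. For scale, the reactant has a C3-Br6 distance of 1.97 Å at the path's reactant end. The transition state shows O5-C3 measuring 2.08 Å and C3-Br6 at 2.47 Å in the transition state, along with an angle O5-C3-Br6 of 167° at the saddle. On the other side of the step, the product has an O5-C3 separation of 1.45 Å at the product end.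

Now for the electrons. A note on definitions: Wiberg bond orders and charges were computed with GFN2-xTB. At the saddle point, the computation yields O5-C3 with a bond order of 0.29 in the transition structure and C3-Br6 with a bond order of 0.52. Inside the carboxylate group, the same structure has C8-O5 with a bond order of 1.38. As for the partners, the substrate has given up charge at the transition state, and the bromoethane has taken up charge at the saddle point.

Only the height remains.

The coordinates and energies were computed with OrbMol v2 (a neural network potential).

For these notes, barriers start from the complex of both partners, in gas-phase free energy (298 K, 1 atm, low modes after Grimme), save where noted.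

For this step, the calculation shows a 17.2 kcal/mol barrier. A single initial conformer underlies the barrier. The potential was built to copy ωB97M-V in def2-TZVPD.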